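Start at the reactant end, with the two molecules as drawn: `C1CC1[N+:6](=[CH2:5])[O-:3].CN(C)C(=O)C[C:8]#[CH:7]>>CN(C)C(=O)C[C:8]1=[CH:7][CH2:5][N:6](C2CC2)[O:3]1`.

The step drawn here, read from left to right, is a 1,3-dipolar cycloaddition of a nitrone to an alkyne.

On the left, `[CH2:5]=[N+:6]([O-:3])C1CC1` carries the formal charges: nitrogen N6 is positive, and oxygen O3, bonded to it, is negative. N6 also holds a cyclopropyl ring, and C5, a methylene end, is double-bonded to it. The atoms C5, N6 and O3 thus make a chain of three, with C5 and O3 at its two ends. The other molecule, `[CH:7]#[C:8]CC(=O)N(C)C`, has a triple bond between C7 and C8. C7 is the terminal carbon and bears a hydrogen; C8 bears a methylene link to the dimethylamide group.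

The right-hand side shows where the two molecules are joined. C5-C7 forms, a new bond between the methylene end and the terminal alkyne carbon. The other new bond is O3-C8, between the oxygen and the inner alkyne carbon. The drawn product `CN(C)C(=O)C[C:8]1=[CH:7][CH2:5][N:6](C2CC2)[O:3]1` thus holds a five-membered ring of O3, N6, C5, C7 and C8. In that ring C5-N6 drops to a single bond, the formal charges on N6 and O3 are gone, and C7 and C8 are left joined by a double bond. The cyclopropyl ring and the dimethylamide group stand outside the ring.

Open so far are three matters: where the transition state lies, how high it stands, and how the two ends of the path compare in energy. Energies are given in electronic energy at B3LYP-D3(BJ)/def2-SVP in the gas phase and a barrier is counted from the complex of the two partners, unless something else is named. The bond orders are of Wiberg's kind, in the IAO basis.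

The pairs to watch are C5 with C7 and O3 with C8. The point at 4% of the stretch of the path in which the bonds change has an electronic energy at B3LYP-D3(BJ)/def2-SVP in the gas phase of 6.7 kcal/mol above the complex of the two partners, with 2.63 Å for C5-C7 (bond order 0.06), 2.54 Å for O3-C8 (0.05).

Where does the transition state lie? The transition state is reached at 39% of the stretch of the path in which the bonds change. The same two pairs of atoms are the ones to read at that place. The point at 39% of the stretch of the path in which the bonds change has an electronic energy at B3LYP-D3(BJ)/def2-SVP in the gas phase of 15.3 kcal/mol above the complex of the two partners, with 2.12 Å for C5-C7 (bond order 0.38), 2.21 Å for O3-C8 (0.27).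

How far have the bond changes come at this saddle point? Judged by how far the bond changes have come at the transition state, 32% on average (under 40% early, over 60% late), the transition state is early; the per cent of the stretch says where it lies on the way, which is another measure. The path runs in one stage.

How high is the saddle point? The calculation gives a 15.3 kcal/mol barrier at B3LYP-D3(BJ)/def2-SVP in the gas phase, in electronic energy, above the complex of the two partners, next to a 19.2 kcal/mol barrier at ωB97M-V/def2-TZVP//B3LYP-D3(BJ)/def2-SVP in the gas phase, in electronic energy, above the complex of the two partners.

Then C5 with C7 and O3 with C8 come up once more. The point at 50% of the stretch of the path in which the bonds change has an electronic energy at B3LYP-D3(BJ)/def2-SVP in the gas phase of 13.0 kcal/mol above the complex of the two partners, with 1.96 Å for C5-C7 (bond order 0.57), 2.10 Å for O3-C8 (0.40). The point at 50% of that stretch is not the path's end: its energy stands 54.0 kcal/mol above the minimum at the product end of the path. The whole step comes with a reaction energy of -41.0 kcal/mol at B3LYP-D3(BJ)/def2-SVP in the gas phase, in electronic energy, between the minima at the two ends of the path.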